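`COC(=O)C[C@H](C)[CH:7]=[O+:6][BH-:9](C)C`

Question: which bonds change at C7, O6 and B9 in this step, and what does the calculation give for it? C7 carries one hydrogen and is bonded to a stereocentre bearing a methyl group and a methylene group, and that methylene group leads to the methyl ester; O6 stands between C7 and B9; B9 carries two methyl groups and H9. The step as drawn is `COC(=O)C[C@H](C)[CH:7]=[O+:6][BH-:9](C)C>>COC(=O)C[C@H](C)[CH2:7][O:6][B:9](C)C`. The step drawn here, read from left to right, is a hydride shift from boron to carbon in the Lewis adduct of a borane and a carbonyl compound.

The left side is one molecule, the adduct of an aldehyde and dimethylborane, in which C7 is the aldehyde carbon. It has a formal plus charge on O6 and a formal minus charge on B9, and B9 has four bonds: to O6, to H9 and to the two methyl carbons. The right side is one neutral molecule that has lost both formal charges. In it, O6 links the methylene carbon C7 to a boron with three bonds, to O6 and the two methyl carbons. H9 passes from B9 to C7. H9-C7 is the new bond, and C7 now bears two hydrogens. B9-H9 is lost. C7-O6 drops to a single bond.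

Electronic energies in the gas phase are used throughout; reaction energies are differences between the reactant and the product, each at its lowest located minimum; both levels are run on one set of geometries, from B3LYP-D3(BJ)/def2-SVP. For this step the calculation gives a reaction energy of -45.6 kcal/mol at B3LYP-D3(BJ)/def2-SVP and of -44.2 kcal/mol at B3LYP-D3(BJ)/def2-TZVP; the shift is +1.4 kcal/mol. Within the class, over 253 counted steps, shifts run from +0.3 kcal/mol to +1.5 kcal/mol in eight cases of ten, with a median of +1.1 kcal/mol; this step is among those counted and lies inside that span. With a further step of this class in hand, add 1.1 kcal/mol to the value at B3LYP-D3(BJ)/def2-SVP, and the result estimates that step's reaction energy at B3LYP-D3(BJ)/def2-TZVP; 0.8 kcal/mol is the margin, as far as that span reaches from the median; such a margin covers the move from one level to the other and says nothing of the error left at the second. Applied to this step, the rule turns -45.6 kcal/mol into -44.5 kcal/mol (plus 1.1 kcal/mol); the calculation at B3LYP-D3(BJ)/def2-TZVP has -44.2 kcal/mol, a gap of 0.3 kcal/mol, inside the margin.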